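The bonds at stake in `Brc1ccc([C:3]([CH2:9][CH2:8][CH:7]=[CH2:4])=[CH2:2])cc1>>Brc1ccc([C:3](=[CH2:9])[CH2:2][CH2:4][CH:7]=[CH2:8])cc1` are two: C4-C2 forms and C8-C9 breaks. Read along the chain of the reactant, the atoms run C2, C3, C9, C8, C7, C4, with a double bond at each end and the two methylene carbons C9 and C8 in the middle. The aryl ring with its bromine stays on C3 on both sides of the arrow. C3-C2 drops to a single bond and C9-C3 rises to a double bond. At the other end of the chain, C4-C7 drops to a single bond and C7-C8 rises to a double bond. In the product, C9 is the methylene end of the double bond at C3, C8 is the methylene end of the double bond at C7, and C2 and C4 are the two methylene carbons in the middle of the chain. The step drawn here, read from left to right, is a Cope rearrangement. The molecules on the two sides of this step are the same, though atoms have changed places: the step is degenerate.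

At the saddle point the reacting atoms form a ring of six atoms with a boat shape. That saddle point and the minima on both sides were optimised at B3LYP-D3(BJ)/def2-SVP in the gas phase, and each further level is a single point on those geometries. What is open here is a matter of numbers. How high is the barrier at the level of the geometries? What do other levels give for this same saddle point, and how far does each barrier stand from that reference?

The setting, unless another is named: electronic energy, B3LYP-D3(BJ)/def2-SVP, the gas phase, with a barrier measured from the reactant at its lowest located minimum. For this step the calculation gives a 37.6 kcal/mol barrier above the reactant at its lowest located minimum, in electronic energy at B3LYP-D3(BJ)/def2-SVP in the gas phase. The step as a whole carries a reaction energy that comes to 0.0 kcal/mol between the reactant and the product, each at its lowest located minimum, in electronic energy at B3LYP-D3(BJ)/def2-SVP in the gas phase.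

The next level differs from the reference in its basis set, and its single points yield a 37.3 kcal/mol barrier above the reactant at its lowest located minimum, in electronic energy at B3LYP-D3(BJ)/6-31G(d)//B3LYP-D3(BJ)/def2-SVP in the gas phase. Across the step they give a reaction energy that comes to 0.0 kcal/mol between the reactant and the product, each at its lowest located minimum, in electronic energy at B3LYP-D3(BJ)/6-31G(d)//B3LYP-D3(BJ)/def2-SVP in the gas phase. With B3LYP-D3(BJ)/def2-SVP as the reference, B3LYP-D3(BJ)/6-31G(d)//B3LYP-D3(BJ)/def2-SVP moves the barrier, counted from the reactant at its lowest located minimum, by no more than 0.3 kcal/mol, in electronic energy in the gas phase: the two values count as about the same.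

The remaining level shares that basis set, and its single points yield a 40.7 kcal/mol barrier above the reactant at its lowest located minimum, in electronic energy at B3LYP/6-31G(d)//B3LYP-D3(BJ)/def2-SVP in the gas phase. Across the step they give a reaction energy that comes to 0.0 kcal/mol between the reactant and the product, each at its lowest located minimum, in electronic energy at B3LYP/6-31G(d)//B3LYP-D3(BJ)/def2-SVP in the gas phase. With B3LYP-D3(BJ)/def2-SVP as the reference, B3LYP/6-31G(d)//B3LYP-D3(BJ)/def2-SVP gives a barrier, counted from the reactant at its lowest located minimum, that is 3.1 kcal/mol higher, in electronic energy in the gas phase.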